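`C1C[C:3]2(C1)[O:6][CH2:2]2`

Read the drawing first: C3 carries the two ring methylene groups of a cyclobutane and is bonded to C2 and O6 in an epoxide, and the reaction as drawn is `C1C[C:3]2(C1)[O:6][CH2:2]2>>C1C[CH:3]([O+:6]=[CH-:2])C1`. The class of this step gathers steps that start from one molecule, drawn from two public data sets and recomputed at one level, in each of which, as here, a carbon-hydrogen bond forms, a carbon-carbon bond breaks, a carbon-hydrogen bond breaks and a carbon-oxygen single bond becomes a double bond. Membership goes by the changing bonds and by which of them share an atom, not by what else the molecule bears; the largest member has 10 non-hydrogen atoms.

The reactant is a spiro epoxide: a three-membered ring of C2, C3 and O6 and a four-membered carbocycle, with C3 as the one atom they share. C3 bears no hydrogen; its four bonds go to O6, C2 and the two methylene carbons of the cyclobutane. C2 is a methylene carbon with two hydrogens, H2 being one of them, and its other two bonds go to C3 and O6. O6 has two single bonds, both inside the epoxide, and the reactant carries no formal charges. H2 changes partner between two carbons that are bonded to each other in the reactant: C2-H2 breaks and C3-H2 forms. C2-C3 breaks in the same step, which opens the epoxide, and C2-O6 rises to a double bond. At the saddle point three of the four named atoms form a ring and the fourth lies outside it. In the product C3 is a cyclobutyl carbon bearing the former H2 and O6, while C2 bears one hydrogen and has O6 as its one heavy-atom neighbour, with a formal minus charge on C2 and a formal plus charge on O6.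

Both barriers count from the minimum at the reactant end of the path, at B3LYP-D3(BJ)/def2-SVP, with geometries and harmonic frequencies of that level, as an ideal gas at 298.15 K and 1 atm; in this class one molecule passes through the saddle point. From electronic to Gibbs free energy a barrier adds three changes: zero-point energy, thermal enthalpy, and entropy times minus the temperature. -3.5 kcal/mol: that is the correction of this step, whose barrier is 80.5 kcal/mol in electronic energy and 77.0 kcal/mol in free energy. One molecule keeps its translation and nearly all its rotation: the entropy term alone comes to -0.3 kcal/mol. Four in five of 199 counted steps of the class show a correction from -6.1 kcal/mol to -3.2 kcal/mol, median -4.2 kcal/mol; this step's correction lies inside that range. Taking 4.2 kcal/mol off the electronic barrier of each of these steps gave the one in free energy to within 1.9 kcal/mol in at least four cases in five: the margin to keep. On this step the rule predicts 76.3 kcal/mol, the calculation finds 77.0 kcal/mol, 0.7 kcal/mol away, inside the margin.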